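`C[N:8]=[N+:3]=[N-:5].CCC/[CH:9]=[CH:1]\C`

Notes on one saddle point, for later. The reacting atoms form a ring of five atoms: N8, N3 and N5 from the azide chain, C9 and C1 from the carbon-carbon double bond. The step as drawn is `C[N:8]=[N+:3]=[N-:5].CCC/[CH:9]=[CH:1]\C>>CCC[C@@H:9]1[N:5]=[N:3][N:8](C)[C@@H:1]1C`. Reading it off, the methyl-bearing nitrogen N8 meets C1 and the terminal nitrogen N5 meets C9. N8-C1 forms and N5-C9 forms, and a five-membered ring closes. C1-C9 drops to a single bond. N8-N3 drops to a single bond. In the product the propyl group stands on C9, one methyl group stands on C1 and the other stands on N8, and the ring holds a nitrogen-nitrogen double bond.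

The step drawn here, read from left to right, is a 1,3-dipolar cycloaddition of an azide to an alkene.

What I want pinned down: how high is the saddle point of this step? Is that one number or several? How far does it move when the kind of energy changes, and how far when the level changes while the geometry stays put?

Convention, so I don't mix things up later: energies are given in electronic energy at ωB97M-V/def2-TZVP//B3LYP-D3(BJ)/def2-SVP in the gas phase and a barrier is counted from the separated molecules, unless something else is named. The starting number for this step is a barrier of 20.5 kcal/mol at ωB97M-V/def2-TZVP//B3LYP-D3(BJ)/def2-SVP in the gas phase, in electronic energy, above the separated molecules.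

Now the kinds of energy, one at a time. Adding zero-point energy, the step has a barrier of 21.5 kcal/mol at ωB97M-V/def2-TZVP//B3LYP-D3(BJ)/def2-SVP in the gas phase, in electronic energy with zero-point energy, above the separated molecules. The barrier, counted from the separated molecules, moves by 1.0 kcal/mol when electronic energy with zero-point energy takes the place of electronic energy at B3LYP-D3(BJ)/def2-SVP in the gas phase: the two values count as about the same.

The enthalpy of activation is the enthalpy of the saddle point minus the enthalpy of the separated molecules. For this step the calculation has a barrier of 20.9 kcal/mol at ωB97M-V/def2-TZVP//B3LYP-D3(BJ)/def2-SVP in the gas phase, in enthalpy, above the separated molecules. The barrier, counted from the separated molecules, moves by 0.4 kcal/mol when enthalpy takes the place of electronic energy at B3LYP-D3(BJ)/def2-SVP in the gas phase: the two values count as about the same.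

Next the step comes out with a barrier of 34.3 kcal/mol at ωB97M-V/def2-TZVP//B3LYP-D3(BJ)/def2-SVP in the gas phase, in free energy (harmonic, 1 atm), above the separated molecules. The barrier, counted from the separated molecules, rises by 13.8 kcal/mol when free energy (harmonic, 1 atm) takes the place of electronic energy at B3LYP-D3(BJ)/def2-SVP in the gas phase. Then the low modes get their own treatment, and the saddle point has a barrier of 34.5 kcal/mol at ωB97M-V/def2-TZVP//B3LYP-D3(BJ)/def2-SVP in the gas phase, in free energy (low modes after Grimme, 1 atm), above the separated molecules. The barrier, counted from the separated molecules, rises by 14.0 kcal/mol when free energy (low modes after Grimme, 1 atm) takes the place of electronic energy at B3LYP-D3(BJ)/def2-SVP in the gas phase.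

Last among the kinds is the standard state. The harmonic route now gives a barrier of 32.4 kcal/mol at ωB97M-V/def2-TZVP//B3LYP-D3(BJ)/def2-SVP in the gas phase, in free energy (harmonic, 1 M), above the separated molecules. The barrier, counted from the separated molecules, rises by 11.9 kcal/mol when free energy (harmonic, 1 M) takes the place of electronic energy at B3LYP-D3(BJ)/def2-SVP in the gas phase. The low-mode route gives a barrier of 32.6 kcal/mol at ωB97M-V/def2-TZVP//B3LYP-D3(BJ)/def2-SVP in the gas phase, in free energy (low modes after Grimme, 1 M), above the separated molecules. The barrier, counted from the separated molecules, rises by 12.1 kcal/mol when free energy (low modes after Grimme, 1 M) takes the place of electronic energy at B3LYP-D3(BJ)/def2-SVP in the gas phase.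

Next question: what happens if the structures stay fixed and only the method and basis set are swapped? Keeping the structures of the saddle point and of the minima on both sides as B3LYP-D3(BJ)/def2-SVP gave them, the barrier in electronic energy above the separated molecules in the gas phase is 14.5 kcal/mol at B3LYP-D3(BJ)/def2-SVP, 18.5 kcal/mol at B3LYP-D3(BJ)/def2-TZVP, 14.6 kcal/mol at PBE0-D3(BJ)/def2-SVP, 17.8 kcal/mol at PBE0-D3(BJ)/def2-TZVP and 20.5 kcal/mol at ωB97M-V/def2-TZVP. Each of these can also be held against the level that made the geometry. Set against B3LYP-D3(BJ)/def2-SVP, B3LYP-D3(BJ)/def2-TZVP//B3LYP-D3(BJ)/def2-SVP raises the barrier, counted from the separated molecules, by 4.0 kcal/mol; both barriers are in electronic energy in the gas phase. Set against B3LYP-D3(BJ)/def2-SVP, PBE0-D3(BJ)/def2-SVP//B3LYP-D3(BJ)/def2-SVP moves the barrier, counted from the separated molecules, by 0.1 kcal/mol: the two values count as about the same; both barriers are in electronic energy in the gas phase. Set against B3LYP-D3(BJ)/def2-SVP, PBE0-D3(BJ)/def2-TZVP//B3LYP-D3(BJ)/def2-SVP raises the barrier, counted from the separated molecules, by 3.3 kcal/mol; both barriers are in electronic energy in the gas phase.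

Where does the step lead, once the ring is closed? The step has a -24.5 kcal/mol reaction energy at B3LYP-D3(BJ)/def2-SVP in the gas phase, in electronic energy, between the minima at the two ends of the path. The step shows a -29.4 kcal/mol reaction energy at ωB97M-V/def2-TZVP//B3LYP-D3(BJ)/def2-SVP in the gas phase, in electronic energy, between the minima at the two ends of the path.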